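`[H]/[N:5]=[C:1](/[CH:8]=[CH:2]\N=C)[NH:9]N`

The forecaster thought at once of a substituent shift: it pictured the hydrazino nitrogen N9 held between both carbon termini of a three-carbon frame in a four-membered arrangement. We draw the reactant `[H]/[N:5]=[C:1](/[CH:8]=[CH:2]\N=C)[NH:9]N` on the left of the board and the product `C=N[CH:2]([CH:8]=[C:1]=[NH:5])[NH:9]N` on the right. In the reactant N9 is bonded to C1, and C1 also bears the imine nitrogen N5 and the carbon C8. In the product N9 is bonded to C2. Between the two pictures N9-C2 forms and N9-C1 breaks. C2-C8 drops to a single bond, and C1-C8 rises to a double bond. The reacting atoms N9, C1, C8 and C2 make a ring of four atoms at the saddle point.

Now the rest of the forecast. The forecaster reasoned that a thermal shift of this kind is electronically disfavoured, so that the barrier should be large. It thought that the lone pair on N9 and the neighbouring hydrazine nitrogen could stabilise a partly cationic migrating group. It reasoned that the nitrogen atoms on the frame could spread negative charge, which should soften the barrier somewhat. The forecaster judged that the cumulated product would cost energy, and it thought this should pull the transition state toward the product side. The forecaster held that the bridging nitrogen would nevertheless keep the geometry near the middle, and it guessed a central transition state. For the two distances the forecaster expected both bonds to be well stretched, and it expected the breaking bond to be the slightly shorter of the two.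

We turn to the geometry at the saddle point, where the calculation gives 1.89 Å for N9-C2 and 1.56 Å for N9-C1 at the transition state. To speak of how far the bonds have changed we need a convention: the bond orders are of Wiberg's kind, in the IAO basis and the charges are IAO charges, at B3LYP-D3(BJ)/def2-SVP on the data set's geometries. In those terms the calculation gives a bond order of 0.53 for N9-C2 at the transition state and a bond order of 0.83 for N9-C1. On how far each has come: N9-C2 has made 52% of its change in bond order, and N9-C1 has made 30% of its change in bond order. For the pair, on average the two forming and breaking bonds stand at 41% of their change in bond order. The carbon frame shows a bond order of 1.26 for C2-C8 and a bond order of 1.28 for C1-C8, and the calculation also gives a synchronicity of 0.72 at the transition state.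

Next we ask how high the saddle point stands, and for that a word on the energies: the level is B3LYP-D3/TZVP in the gas phase and the energies are given in electronic energy, unless something else is named; a barrier is counted from the reactant as the data set optimised it on its own. The energies are the RGD1 data set's own, at B3LYP-D3/TZVP; the set assigned the saddle point to this reaction with a trained classifier and reports no path followed from it at a DFT level; bond orders and charges are ours, at B3LYP-D3(BJ)/def2-SVP on the data set's geometries. The calculation gives a 64.2 kcal/mol barrier in electronic energy at B3LYP-D3/TZVP in the gas phase (above the reactant as the data set optimised it on its own). For the two sides of the board it gives a reaction energy of 23.5 kcal/mol in electronic energy at B3LYP-D3/TZVP in the gas phase (between the molecules of the two sides, each as the data set optimised it on its own). For the way back it gives a reverse barrier of 40.7 kcal/mol in electronic energy at B3LYP-D3/TZVP in the gas phase (above the product as the data set optimised it on its own).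

Now we go through the guesses one by one. On the height: the blind forecast of 42.0 kcal/mol for the barrier in electronic energy at B3LYP-D3/TZVP in the gas phase (above the reactant as the data set optimised it on its own) came out 22.2 kcal/mol too low. On the forming bond: the blind forecast of 2.05 Å for N9-C2 at the transition state came out 0.16 Å too long. On the breaking bond: the forecast of 1.95 Å for N9-C1 came out 0.39 Å too long. On the look of the saddle point: the blind forecast that the transition state would be central holds: the transition state is central.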